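`C[C:4](C)=[N:2][C:1](=O)[N:8](C)C`

Two methyl groups sit on C4 and a dimethylamino group sits on C1 in the reaction `C[C:4](C)=[N:2][C:1](=O)[N:8](C)C>>C[C:4](C)([N:2]=[C:1]=O)[N:8](C)C`. Sorted by what happens to the bonds, this step stands with steps that start from one molecule, from a public data set, recomputed at one level, in which likewise a carbon-nitrogen bond forms, a carbon-nitrogen bond breaks, a carbon-nitrogen single bond becomes a double bond and a carbon-nitrogen double bond becomes a single bond. The class takes in which changing bonds share an atom and leaves out all else in a structure; in size the members go up to 10 non-hydrogen atoms.

What is the reactant? It is one neutral open-chain molecule with no formal charge on any atom. C4 is double-bonded to N2, and N2 is single-bonded to C1. C1 is a carbonyl carbon, and the nitrogen of its dimethylamino group is N8. Along the chain, N8 and C4 stand three bonds apart, through C1 and N2.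

Which bonds change? C4-N8 forms and N8-C1 breaks. C4-N2 drops to a single bond, and N2-C1 rises to a double bond. At the saddle point, C4, N2, C1 and N8 make up a ring of four atoms.

What is new in the product? It is an isocyanate: C1 stands between N2 and the oxygen, with a double bond to each. C4 is now a saturated carbon that bears the dimethylamino group, two methyl groups and N2.

Both barriers count from the minimum at the reactant end of the path, at B3LYP-D3(BJ)/def2-SVP in the gas phase, with geometries and harmonic frequencies of that level; in this class one molecule passes through the saddle point. At absolute zero the vibrations still hold energy, the zero-point energy; its change up to the saddle point corrects the electronic barrier. With zero-point energy the barrier of this step reads 42.4 kcal/mol, in electronic energy 43.3 kcal/mol: they differ by the correction, -0.9 kcal/mol. 99 of this class's steps give a median correction of -1.6 kcal/mol; their middle four fifths span -2.5 kcal/mol to -0.8 kcal/mol; the step told here lies inside that range. With 1.6 kcal/mol taken off, the electronic barrier met the barrier with zero-point energy within 0.9 kcal/mol in at least four of five counted steps; the same serves for a further step of the class. Tried on this step: 43.3 kcal/mol with 1.6 kcal/mol taken off comes to 41.7 kcal/mol; the calculation gives 42.4 kcal/mol: 0.7 kcal/mol off, inside the margin.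

How often such an estimate holds was counted on some computed cases of the class; for further cases it may hold less often.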